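Begin with what is drawn, since nothing else can be trusted yet: `c1(Cl)c2CCN(C)CCc2c(OC[CH:5]=[CH2:4])cc1.c1c(ccc([C:6]#[N+:1][O-:7])c1)F>>N1(CCc2c(ccc(c2CC1)OC[C@H:5]1[CH2:4][C:6](c2ccc(cc2)F)=[N:1][O:7]1)Cl)C`. The reaction is a cycloaddition of a nitrile oxide to a terminal alkene.

What can be read off? The substrate has a benzene ring fused to a seven-membered ring that holds a tertiary amine. The benzene ring also bears a chlorine and an ether oxygen. A methylene group joins that oxygen to the alkene carbons C5 and C4, and C4 is the terminal carbon. In the fluorophenyl nitrile oxide, C6 bears the aryl ring and is triple-bonded to N1, which carries O7. The product holds a new five-membered ring. C4-C6 and C5-O7 are the new bonds, C4-C5 becomes a single bond, and C6-N1 becomes a double bond.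

What has to be known beyond the drawing? At least how high the barrier is and how long the two new contacts are at the transition state. The forecaster saw the drawings, the changing bonds, the method and the questions, and no number. The forecaster reasoned that the alkene was unactivated and carried only a mildly withdrawing group on C5. It expected the main cost to lie in bending the linear dipole and distorting the alkene. It judged that small parent systems were the guide, that aryl conjugation would raise the barrier slightly and that alkyl substitution and dispersion contact would lower it. The forecaster reasoned that C4-C6 should be the tighter contact because C6 should carry the largest frontier orbital coefficient and C4 should be unhindered. It reasoned that C5-O7 would be the looser contact because C5 carried a substituent and the oxygen end bonded later.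

Those are claims, so what do the numbers say? The coordinates and energies were computed with OrbMol v2, a neural network potential. The potential imitates ωB97M-V with def2-TZVPD. Geometries and energies both include a correction from a small network trained on related steps at the potential's target DFT level. Counting starts at the isolated molecules, in gas-phase electronic energy.

How high is the climb? The computation yields an activation barrier of 12.6 kcal/mol. The blind guess of 9.0 kcal/mol for the barrier proved 3.6 kcal/mol too low. One initial conformer lies behind the barrier.

And how far apart in energy do the two sides stand? Next comes an energy change of -51.2 kcal/mol between the separated, relaxed molecules of both sides.

Distances alone say little about bonding, so a second measure is needed. Bond orders (Wiberg) and charges stem from GFN2-xTB. What do the two new contacts show? The saddle point has C4-C6 with a bond order of 0.26 at the transition state and C5-O7 with a bond order of 0.19. What of the bonds present in the reactants? The same structure has C4-C5 with a bond order of 1.70 at the transition state, C6-N1 with a bond order of 2.06 and N1-O7 with a bond order of 1.40.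

Has charge moved between the partners? The substrate has given up electron density at the saddle point, and the fluorophenyl nitrile oxide has taken up electron density at the transition state.

Now the lengths, and a yardstick is needed for them. The new bonds show C4-C6 at 1.51 Å at the end of the path and C5-O7 measuring 1.44 Å at the path's product end.

How close are the same atoms at the transition state? The computed structure has C4-C6 at 2.19 Å in the transition structure. The guess of 2.24 Å for C4-C6 came out 0.05 Å too long.

And the carbon-oxygen contact? The computed structure has C5-O7 of length 2.27 Å at the saddle. The forecast of 2.42 Å for C5-O7 ended up 0.15 Å too long.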